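`Fc1cc(F)cc([C@@H:8]2[CH2:9][CH:1]=[N:5]2)c1`

Start with the bonds that have to be made and broken: C9-C8, C9-C1, N5-C8 and C1-N5 are the four to watch in this reaction, `Fc1cc(F)cc([C@@H:8]2[CH2:9][CH:1]=[N:5]2)c1>>Fc1cc(F)cc(/[CH:8]=[N:5]/[CH:1]=[CH2:9])c1`.

Read the left side with me. You have a four-membered ring of C8, C9, C1 and N5. C8 carries the difluorophenyl group and one hydrogen, C9 is a methylene group, C1 carries one hydrogen and a double bond to N5, and N5 closes the ring back to C8.

Now the right side. What has become of the ring? It is gone: the same four atoms stand in an open chain, with C8 bound to N5, N5 to C1 and C1 to C9, and C9 is now a methylene end. Count the atoms on both sides and you find that none has come or gone and that no hydrogen has moved, so this is an isomerisation.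

So which bond goes? C9-C8 breaks. Does any new pair of atoms become bonded? No: the other three links stand on both sides, and each changes its order. C9-C1 rises to a double bond, N5-C8 rises to a double bond, and C1-N5 drops to a single bond. Count the electrons that move: two in C9-C8 and two in the pi part of C1-N5. The product holds those four in two pi bonds, one in C9-C1 and one in N5-C8.

What about C8 itself? In the reactant as drawn it is a stereocentre, with hydrogen, the aryl group, C9 and N5 as its four neighbours. In the product it has three neighbours, and the double bond to N5 is drawn with the aryl group and C1 on opposite sides. The two fluorine atoms stand meta to C8 on the phenyl ring, and no bond of theirs changes. One saddle point lies between these two structures.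

Each number in a solvent rests on single points at the gas-phase geometries, in electronic energy at B3LYP-D3(BJ)/def2-SVP, and is set against the gas phase; the barrier is counted from the minimum at the reactant end of the path; up to 0.5 kcal/mol counts as about the same.

The calculation finds a barrier of 26.6 kcal/mol in the gas phase for the opening of the ring.

For acetonitrile, the conductor-like model raises the barrier by 0.5 kcal/mol; SMD raises it by 1.4 kcal/mol: the first counts as about the same as in the gas phase.

For toluene, the conductor-like model raises the barrier by 0.3 kcal/mol; SMD raises it by 1.0 kcal/mol: the first counts as about the same as in the gas phase.

In the conductor-like model the barrier comes out about the same in acetonitrile and in toluene: 0.2 kcal/mol apart.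

By charge is meant the IAO charge.

The labelled atoms are C8, C9, C1 and N5, the four ring atoms of the reactant as drawn, and the bonds that change at them are C9-C8, C9-C1, N5-C8 and C1-N5.

At the transition state the labelled atoms bear about as much charge, signs aside, as at the reactant end of the path.

In every 100 steps computed alike whose labelled atoms bear about as much charge, signs aside, at the transition state, acetonitrile in the conductor-like model lowers the barrier in 51, raises it in 16 and leaves it about the same in 33: this step belongs to the 33 with about the same barrier; in SMD acetonitrile raises this step's barrier.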